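`C/[N:9]=[C:1](\C)[CH-:5][N+:8]#[C:4]c1ccccc1F`

The bonds at stake are C4-N9, C5-C1, C4-N8 and C1-N9, in the reaction `C/[N:9]=[C:1](\C)[CH-:5][N+:8]#[C:4]c1ccccc1F>>C[n:9]1[c:1](C)[cH:5][n:8][c:4]1-c1ccccc1F`. As drawn, from left to right, this step is a ring closure of a C-imidoyl nitrile ylide to an imidazole.

The reactant is an open chain that runs N9, C1, C5, N8, C4. N9 bears a methyl group and is joined to C1 by a double bond. C1 bears a second methyl group and is joined by a single bond to C5. C5 carries one hydrogen and the formal negative charge, and a single bond links it to N8. N8 carries the formal positive charge and is joined to C4 by a triple bond. C4, at the other end of the chain, bears a phenyl ring with a fluorine atom ortho to the point of attachment. The two formal charges cancel, and the molecule as a whole is neutral.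

N9 and C4, the two ends of the chain, are not bonded to each other in the reactant. C4-N9 forms and closes the chain. It is the one new connection between atoms, and no connection is lost: the other three bonds stay in place and change their order. C1-N9 drops to a single bond. C5-C1 rises to a double bond. C4-N8, a triple bond in the reactant, is a double bond in a Kekulé drawing of the product.

The product is a neutral five-membered imidazole ring of two nitrogen atoms and three carbon atoms, with no formal charges left. In it, N9 bears its methyl group and two ring bonds, N8 bears no substituent, and C4 stands between the two nitrogens with the fluorinated phenyl ring on it.

Counted from the reactant at its lowest located minimum; in this class one molecule passes through the saddle point; all at B3LYP-D3(BJ)/def2-SVP, geometries and harmonic frequencies too, as an ideal gas at 298.15 K and 1 atm. The Gibbs free energy of activation is the electronic barrier plus the changes in zero-point energy and thermal enthalpy, plus the entropy term, which is minus the temperature times the change in entropy. The barrier goes from 1.8 kcal/mol in electronic energy to 2.1 kcal/mol in free energy: by +0.3 kcal/mol. By itself the entropy term is +1.1 kcal/mol: on one molecule's way to the saddle point, translation and nearly all rotation stay as they were. 43 reactions of the class are counted: their median correction is +0.7 kcal/mol, and four of five run from +0.2 kcal/mol to +1.1 kcal/mol; here it lies inside that range. What to try on a further reaction of the class: add 0.7 kcal/mol, allow a margin of 0.5 kcal/mol; at least four cases in five stayed inside that. For this reaction the sum is 2.5 kcal/mol, the computed barrier 2.1 kcal/mol: a gap of 0.4 kcal/mol, inside the margin.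

How often such an estimate holds was counted on some computed cases of the class; for further cases it may hold less often.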